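`C[N:3]1[C:9](=[O:2])[C:1](=O)[C:4](Cl)=[C:8]1c1ccccc1F`

Two bonds have to be broken, N3-C9 and C9-C1, and the drawing of the step names them: `C[N:3]1[C:9](=[O:2])[C:1](=O)[C:4](Cl)=[C:8]1c1ccccc1F>>C/[N:3]=[C:8](\c1ccccc1F)[C:4](Cl)=[C:1]=O.[C-:9]#[O+:2]`. As drawn, from left to right, this step is a loss of carbon monoxide from a pyrrole-2,3-dione to an imidoylketene. The starting material, `C[N:3]1[C:9](=[O:2])[C:1](=O)[C:4](Cl)=[C:8]1c1ccccc1F`, is a five-membered ring made of one nitrogen and four carbons. N3 carries a methyl group and is bonded within the ring to C9 and C8. C9 is a carbonyl carbon bearing O2, and its neighbour C1 is another carbonyl carbon, so the two carbonyl groups stand side by side. C1 is joined to C4, which carries a chlorine, and C4 is double-bonded to C8. C8 carries a phenyl ring with a fluorine on the carbon next to the point of attachment, and C8 closes the ring back to N3. Cutting N3-C9 and C9-C1 takes C9 and O2 out of the ring as one unit. That unit is `[C-:9]#[O+:2]`, drawn with a triple bond between C9 and O2, a formal negative charge on C9 and a formal positive charge on O2. The remaining atoms form the open chain `C/[N:3]=[C:8](/[C:4](Cl)=[C:1]=O)c1ccccc1F`. No new bond joins two atoms that were apart in the starting material. N3-C8 rises to a double bond, which makes N3 an imine nitrogen. C4-C8 drops to a single bond. C1-C4 rises to a double bond, and C1, with its oxygen, becomes the ketene carbon, drawn with a double bond on each side. The geometries come from B3LYP-D3(BJ)/def2-SVP and stay the same at both levels; the comparison is of electronic energies in the gas phase; reaction energies are differences between the separate, relaxed molecules of the two sides. This step's reaction energy is 42.5 kcal/mol at B3LYP/def2-SVP and 46.3 kcal/mol at B3LYP-D3(BJ)/def2-SVP: the reaction energy shifts by +3.8 kcal/mol. Within the class, over 226 counted steps, the shift has a median of +3.9 kcal/mol, eight of ten from +3.4 kcal/mol to +4.2 kcal/mol; this step is among those counted and lies inside that span. On a further step of the class, its reaction energy at B3LYP/def2-SVP plus 3.9 kcal/mol stands for the one at B3LYP-D3(BJ)/def2-SVP, allowing 0.5 kcal/mol, that span's farthest reach from its median; it is the shift's spread that the margin measures: how near either level comes to the true value is another matter. On this step: 42.5 kcal/mol plus 3.9 kcal/mol gives 46.4 kcal/mol; the value computed at B3LYP-D3(BJ)/def2-SVP is 46.3 kcal/mol; the difference, 0.1 kcal/mol, is inside the margin. On the same geometries the more reliable ωB97M-V/def2-TZVP gives this step a reaction energy of +36.0 kcal/mol.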